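Bonds to make and break in `C[BH-:1](C)[N+:3](C)=[C:5]1CCC1>>C[B:1](C)[N:3](C)[CH:5]1CCC1`: H1-C5 forms and B1-H1 breaks, with H1 moving from boron to carbon inside one molecule. The starting molecule is a Lewis adduct: dimethylborane, bound through its boron to the nitrogen of the imine of cyclobutanone that has a methyl group on nitrogen. B1 carries two methyl groups, H1 and N3, and is drawn with a formal negative charge. N3 carries one methyl group, is bonded to B1, and is drawn with a formal positive charge. The imine end of the adduct holds a four-membered carbon ring. C5 is the ring atom double-bonded to N3. The remaining ring atoms are methylene groups. In the same step, C5-N3 drops to a single bond. In the product C5 bears the former H1, B1 has three neighbours, two methyl groups and N3, and neither B1 nor N3 has a formal charge.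

For this reaction's class there is a card (the numbers of one class's reactions, counted together), made from 57 reactions that we computed ourselves; as drawn, each is a hydride shift from boron to carbon in the Lewis adduct of a borane and an imine; all of them start from the adduct of borane, dimethylborane, or another borane with a hydrogen on boron, and the N-methylimine of cyclobutanone, an imine of formaldehyde, an imine of acetone, or an N-methyl ketimine with two identical carbon groups on the imine carbon, and have their barrier counted from that adduct, not from the free reactants. Energies are electronic energies at ωB97M-V/def2-TZVP//B3LYP-D3(BJ)/def2-SVP in the gas phase; a barrier counts from the minimum at the reactant end of the path. The card's barriers: median 25.1 kcal/mol; eight in ten from 20.9 kcal/mol to 28.8 kcal/mol. The card's test on itself: each member is left out in turn and given the median of the others; the mean absolute error is 2.6 kcal/mol, and 49% of the estimates lie within two kcal/mol. Estimated from the other members alone, this reaction's barrier is 25.0 kcal/mol. This reaction's own calculation finds a barrier of 27.1 kcal/mol. Among the card's barriers this one lies inside the span that holds eight of ten. The estimate missed by 2.1 kcal/mol, too low; that is about as large as the card's mean error of 2.6 kcal/mol. At the saddle point, H1-C5: between 1.88 Å and 1.99 Å in eight of ten of the card's reactions, 1.93 Å by the card's estimate, 1.86 Å in the calculation; B1-H1: between 1.25 Å and 1.27 Å in eight of ten of the card's reactions, 1.26 Å by the card's estimate, 1.27 Å in the calculation.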